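Two bonds have to be made in `C[C:3](=[CH2:5])[C:6](F)=[CH2:2].CC(=O)OC[CH:1]=[O:8]>>CC(=O)OC[C@H:1]1[CH2:2][C:6](F)=[C:3](C)[CH2:5][O:8]1`: C2-C1 and C5-O8. Let us read the drawing slowly. C2 is the methylene end attached to C6, which bears the fluorine, and C5 is the methylene end attached to C3, which bears the methyl group. In the other molecule, C1 is the aldehyde carbon, with O8 on it and the acetoxymethyl group beside it. On the breaking side, the drawing has double bonds giving way: C1-O8 drops to a single bond, C2-C6 drops to a single bond, and C3-C5 drops to a single bond. Meanwhile C6-C3 rises to a double bond. The drawn product is a ring of six atoms, running C1, C2, C6, C3, C5, O8, with the fluorine and the methyl group on its new double bond.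

As drawn, from left to right, this step is a hetero-Diels-Alder reaction of a diene with a heterodienophile.

What do we want to know from here? How high is the climb from the two molecules to the saddle point? From which starting point do we count it? What happens to that number when we keep the structures and change the method, and then the medium? And where does the step end?

We need to agree on our terms before we write any energy on the board. What follows is electronic energy at ωB97M-V/def2-TZVP on geometries from B3LYP-D3(BJ)/def2-SVP in the gas phase, with each barrier counted from the separated molecules, wherever nothing else is named. The saddle point in question is the endo transition state, in which the reacting atoms form a ring of six atoms. The climb to it comes out as a barrier that comes to 23.0 kcal/mol in electronic energy above the separated molecules at ωB97M-V/def2-TZVP//B3LYP-D3(BJ)/def2-SVP in the gas phase.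

The same saddle point can be quoted from a second place. The path begins at a minimum, the complex of the two partners. That minimum is a starting point of its own, and it comes with a barrier that comes to 26.3 kcal/mol in electronic energy above the complex of the two partners at ωB97M-V/def2-TZVP//B3LYP-D3(BJ)/def2-SVP in the gas phase. And at the level of the geometries themselves, how far apart do the two zeros lie? Counted from the complex of the two partners the barrier in electronic energy at B3LYP-D3(BJ)/def2-SVP in the gas phase is 6.3 kcal/mol higher than counted from the separated molecules. Keep basis-set superposition in mind: with a double-zeta basis, partners that sit close use each other's basis functions, so the complex and the saddle point both come out a few kcal/mol too low relative to the separated molecules.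

Now we keep the structures exactly where they are and change only the method for the energy. Level after level on the same structures (the saddle point and the minima on both sides, from B3LYP-D3(BJ)/def2-SVP), the barrier in electronic energy above the separated molecules in the gas phase reads 15.9 kcal/mol at B3LYP-D3(BJ)/def2-SVP, 21.2 kcal/mol at B3LYP-D3(BJ)/def2-TZVP, 22.3 kcal/mol at ωB97X-D/6-311+G(d,p), 19.3 kcal/mol at ωB97X-D/def2-SVP and 23.0 kcal/mol at ωB97M-V/def2-TZVP. We can also write each of these as a shift from the geometry's own level, one line at a time on the board. With B3LYP-D3(BJ)/def2-SVP as the reference, B3LYP-D3(BJ)/def2-TZVP//B3LYP-D3(BJ)/def2-SVP gives a barrier, counted from the separated molecules, that is 5.3 kcal/mol higher, in electronic energy in the gas phase. Next, with B3LYP-D3(BJ)/def2-SVP as the reference, ωB97X-D/def2-SVP//B3LYP-D3(BJ)/def2-SVP gives a barrier, counted from the separated molecules, that is 3.4 kcal/mol higher, in electronic energy in the gas phase. Then, with B3LYP-D3(BJ)/def2-SVP as the reference, ωB97X-D/6-311+G(d,p)//B3LYP-D3(BJ)/def2-SVP gives a barrier, counted from the separated molecules, that is 6.4 kcal/mol higher, in electronic energy in the gas phase.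

Last on the board comes the medium, with two continuum models for each of two solvents. The barrier, counted from the separated molecules, rises by 2.1 kcal/mol on the way from the gas phase into a conductor-like polarizable continuum model of acetonitrile, at B3LYP-D3(BJ)/def2-SVP, in electronic energy, and the barrier, counted from the separated molecules, rises by 1.8 kcal/mol on the way from the gas phase into the SMD (solvation model based on density) continuum model of acetonitrile, at B3LYP-D3(BJ)/def2-SVP, in electronic energy. For the other solvent, the barrier, counted from the separated molecules, rises by 1.1 kcal/mol on the way from the gas phase into a conductor-like polarizable continuum model of toluene, at B3LYP-D3(BJ)/def2-SVP, in electronic energy, and the barrier, counted from the separated molecules, moves by 1.0 kcal/mol on the way from the gas phase into the SMD (solvation model based on density) continuum model of toluene, at B3LYP-D3(BJ)/def2-SVP, in electronic energy: the two values count as about the same.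

Where does the step lead? At the other end of the path stands the new ring, with C2-C1 and C5-O8 in place. The step has a -23.9 kcal/mol reaction energy in electronic energy between the minima at the two ends of the path at B3LYP-D3(BJ)/def2-SVP in the gas phase. The step shows a -24.4 kcal/mol reaction energy in electronic energy between the minima at the two ends of the path at ωB97M-V/def2-TZVP//B3LYP-D3(BJ)/def2-SVP in the gas phase.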